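`CC(=O)c1cccc(-[c:1]2[n:7][s:6][c:3](=O)[o:2]2)c1>>CC(=O)c1cccc([C:1]#[N+:7][S-:6])c1.O=[C:3]=[O:2]`

`O=[c:3]1[o:2][c:1](-c2cccc(-c3ccccc3F)c2)[n:7][s:6]1>>O=[C:3]=[O:2].Fc1ccccc1-c1cccc([C:1]#[N+:7][S-:6])c1`

Read from left to right, both reactions drawn here are of one class: each is a loss of carbon dioxide from a 1,3,4-oxathiazol-2-one to a nitrile sulfide.

Both members carry the same five-membered ring, built from C1, O2, C3, S6 and N7, with a carbonyl oxygen on C3, and in both that ring is attached to a benzene ring through C1. Walking round the ring, C1 is double-bonded to N7, N7 is bonded to S6, S6 to C3, C3 to O2, and O2 back to C1. Two bonds break, C1-O2 and S6-C3, and no new bond forms between separate atoms. C3-O2 rises to a double bond, and C3, O2 and the carbonyl oxygen leave as carbon dioxide. The other product keeps the benzene ring on C1. In it, C1 and N7 are joined by a triple bond and S6 sits at the end of the chain on N7, with a formal positive charge on N7 and a formal negative charge on S6.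

The one change is on the benzene ring. The acetyl member has an acetyl group there. The 2-fluorophenyl member has a 2-fluorophenyl group in that place, a second benzene ring with fluorine on the carbon next to the link between the rings. In each member the group sits meta to the ring carbon that carries C1, two ring bonds from that carbon. It stands on no atom whose bonds change and on no neighbour of such an atom.

No lower barrier is named where the two lie within 1.0 kcal/mol; both kinds of energy are computed on one set of geometries, optimised at B3LYP-D3(BJ)/def2-SVP, with the harmonic frequencies from there; either member's barrier starts from the reactant at its lowest located minimum; the barriers are given at B3LYP-D3(BJ)/def2-SVP, in the gas phase, all of them; to get the zero-point-corrected energy, the harmonic vibrations' zero-point energy is added to the electronic energy.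

The barriers in electronic energy are 34.7 kcal/mol for the acetyl member and 33.6 kcal/mol for the 2-fluorophenyl member: the two lie 1.1 kcal/mol apart, and the 2-fluorophenyl member has the lower barrier.

For the acetyl member the barrier in the zero-point-corrected energy is 32.6 kcal/mol, for the 2-fluorophenyl member it is 31.6 kcal/mol: the two lie 1.0 kcal/mol apart, too close to call.

From electronic energy to the zero-point-corrected energy the acetyl member's barrier moves by -2.1 kcal/mol and the 2-fluorophenyl member's by -2.0 kcal/mol; the 2-fluorophenyl member's barrier less the acetyl member's makes a gap of -1.1 kcal/mol before the change and of -1.0 kcal/mol after, a move of 0.1 kcal/mol.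

With 189 pairs of 157 reactions of this class counted, a single barrier moves by a median of 2.1 kcal/mol, the gap of a pair by a median of 0.1 kcal/mol, signs left aside; eight of ten gaps stay within 0.1 kcal/mol; among the 73 pairs with a called gap in electronic energy the order is the same in the zero-point-corrected energy for 69, the other way round for none and too close to call for 4; this pair is among those counted.

As for a further pair of this class, the estimate of the gap in the zero-point-corrected energy is the gap in electronic energy, to within 0.1 kcal/mol in eight cases of ten; a single barrier is another matter: its median move, 2.1 kcal/mol, is at least twice the gap's, 0.1 kcal/mol; these numbers leave aside how near the harmonic treatment comes to the truth.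

For this pair the gap's move is 0.1 kcal/mol: within the 0.1 kcal/mol that covers eight cases of ten; the order of the two is called in electronic energy and too close to call in the zero-point-corrected energy.

How often such an estimate holds was counted on some computed cases of the class; for further cases it may hold less often.

The electronic barriers are better taken from ωB97M-V/def2-TZVP, which on the same geometries gives 42.3 kcal/mol for the acetyl member and 41.1 kcal/mol for the 2-fluorophenyl member.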